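`CC(=O)O[C:2](=[CH2:1])[N-:3][N+:6]#[C:5]c1ccccc1`

A: Start with the atoms as drawn. C2 carries an acetoxy group through oxygen, a double bond to the methylene end C1, and a single bond to N3. N3 bears a formal negative charge and is bonded to N6, which bears a formal positive charge. N6 has a triple bond to C5, and C5 carries a phenyl ring. Here is the whole change: `CC(=O)O[C:2](=[CH2:1])[N-:3][N+:6]#[C:5]c1ccccc1>>CC(=O)O[C:2]1=[N:3][N:6]=[C:5](c2ccccc2)[CH2:1]1`

B: What does the product look like, then?

A: The product as drawn holds a five-membered ring. The ring atoms are C1, C2, N3, N6 and C5, in that order around the ring. The acetoxy group stays on C2 and the phenyl ring stays on C5. Both formal charges are gone, and C1 is now a methylene group between C2 and C5.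

As drawn, from left to right, this step is a 1,5-electrocyclisation of an N-vinyl nitrile imine.

B: Which bonds have to change?

A: The bond that forms is C5-C1. C2-C1 drops to a single bond, and N3-C2 rises to a double bond. C5-N6 is drawn triple in the reactant and double in the product.

B: Three things are open, then: the place of the transition state, the height of the barrier and the reaction energy. What conventions do we use for the numbers?

A: For the energies, unless something else is named, an energy here is an electronic energy at B3LYP-D3(BJ)/def2-SVP in the gas phase, and a barrier is counted from the minimum at the reactant end of the path. For the bonds, bond orders are Wiberg bond orders in the IAO basis and charges are IAO charges. Along the path the bonds change in one stage.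

B: Take C5 and C1, the two atoms that have to meet. How do they stand on the way up?

A: At 26% of the stretch of the path in which the bonds change the electronic energy at B3LYP-D3(BJ)/def2-SVP in the gas phase is 16.1 kcal/mol above the minimum at the reactant end of the path, with C5-C1 at 2.51 Å (bond order 0.24).

B: Where does the transition state lie?

A: The transition state comes at 33% of the stretch of the path in which the bonds change.

B: How far has the bond change come there?

A: Judged by how far the bond change has come at the transition state, 26% (under 40% early, over 60% late), the transition state is early; the per cent of the stretch says where it lies on the way, which is another measure.

B: How high is the barrier?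

A: The climb comes out as a barrier in electronic energy above the minimum at the reactant end of the path at B3LYP-D3(BJ)/def2-SVP in the gas phase that comes to 16.4 kcal/mol. Beside it stands a barrier in electronic energy above the minimum at the reactant end of the path at ωB97M-V/def2-TZVP//B3LYP-D3(BJ)/def2-SVP in the gas phase that comes to 12.6 kcal/mol.

B: Where on the stretch is the new bond between C5 and C1 half changed?

A: C5-C1 is half changed at 50% of the stretch of the path in which the bonds change.

B: And what do C5 and C1 show at the last point we look at?

A: At 95% of the stretch of the path in which the bonds change the electronic energy at B3LYP-D3(BJ)/def2-SVP in the gas phase is 19.8 kcal/mol below the minimum at the reactant end of the path, with C5-C1 at 1.70 Å (bond order 0.94). At 95% of that stretch the path is not yet at its end: the energy there lies 21.5 kcal/mol above the minimum at the product end of the path. The step comes with a reaction energy of -41.3 kcal/mol in electronic energy between the minima at the two ends of the path at B3LYP-D3(BJ)/def2-SVP in the gas phase. On the same geometries the more reliable ωB97M-V/def2-TZVP gives this step a reaction energy of -52.5 kcal/mol.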